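Question: how does the ring of `CC1=NC(=O)C(C)N=C1` open to `C/C=N\C=C(\C)N=C=O`, how high is the barrier, and what does the transition state look like?

The forecaster could see the two structures, the list of bonds that change, the method and the medium. It could see no energy, no length and no bond order from the calculation. With labels the step reads `C[C:3]1=[N:5][C:7](=O)[CH:2](C)[N:6]=[CH:1]1>>C/[C:3]([N:5]=[C:7]=O)=[CH:1]/[N:6]=[CH:2]\C`. The reactant is a ring of six atoms. C2 carries a methyl group and a hydrogen and is joined to N6 and to the carbonyl carbon C7. C7 is joined to N5, N5 to C3, C3 to C1, and C1 back to N6. One bond breaks, C2-C7. Around the rest of the ring the double bonds move over by one place. C2-N6 rises to a double bond and C1-N6 drops to a single bond. C3-C1 rises to a double bond and C3-N5 drops to a single bond. C7-N5 rises to a double bond, and this turns the carbonyl end into an isocyanate group at the end of an open chain.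

The forecaster pictured the step as a six-electron electrocyclic ring opening. It reasoned that the isocyanate group would be a good fragment to release, and that N5 should be ready to take up the second double bond. The methyl group on C2 was thought to matter only weakly. In the forecaster's view the conjugated open chain should be reasonably stabilised. Against that, the forecaster argued that a carbon-carbon single bond has to be given up, so the climb should cost more than the opening of a ring at a weaker carbon-oxygen bond. It expected the heteroatoms and the isocyanate to bring the cost below that of an all-carbon ring of the same kind. For C2-C7 the forecaster expected a stretch beyond a normal single bond yet short of full separation. The forecaster assumed a reaction energy close to zero, so the transition state should lie midway along the path.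

Now the calculation, beginning with the geometry. The reacting atoms form a ring of six atoms at the saddle point, and the path has a single stage. The optimised structures have C2-C7 measuring 1.53 Å at the reactant end of the path and C2-C7 measuring 1.98 Å at the transition state. On this distance, the forecast of 2.15 Å for C2-C7 is 0.17 Å longer than the calculated value.

The motion through the saddle point belongs to a single imaginary frequency of 863i cm-1.

For the energies a convention is needed: what follows is electronic energy at B3LYP-D3(BJ)/def2-SVP in the gas phase wherever nothing else is named, with each barrier counted from the minimum at the reactant end of the path. The two ends of the path are separated by a reaction energy of 0.5 kcal/mol in electronic energy between the minima at the two ends of the path at B3LYP-D3(BJ)/def2-SVP in the gas phase. The climb to the saddle point comes out as a barrier in electronic energy above the minimum at the reactant end of the path at B3LYP-D3(BJ)/def2-SVP in the gas phase that comes to 30.2 kcal/mol. The blind forecast of 37.0 kcal/mol for the barrier in electronic energy above the minimum at the reactant end of the path at B3LYP-D3(BJ)/def2-SVP in the gas phase lies 6.8 kcal/mol over the calculated value.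

What remains is how far the bonds have come at the top. A word on terms: by bond order is meant the Wiberg bond order in the IAO basis, by charge the IAO charge. The breaking bond keeps a C2-C7 bond order of 0.43 at the transition state, and C2-C7 stands at 55% of its change in bond order. On the imine side of the ring the calculation finds a C2-N6 bond order of 1.40 and a C1-N6 bond order of 1.45. Going on around the ring come a C3-C1 bond order of 1.33, a C3-N5 bond order of 1.35 and a C7-N5 bond order of 1.50. As to the place of the saddle point along the path, the blind forecast that the transition state would be central holds: this is a central transition state. This step's barrier is better taken from ωB97M-V/def2-TZVP, which on the same geometries gives 37.6 kcal/mol. ωB97M-V/def2-TZVP also gives this step a reaction energy of +5.7 kcal/mol, though there it is not clearly the better level.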